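In `C=[CH:2][C@@H:7](N)[C:4](=O)[NH:1]C>>N[CH:7]=[C:4]=O.C=[CH:2][NH:1]C` the bond N1-C2 has to be made, and the bonds C7-C2 and N1-C4 have to be broken. A carbon-nitrogen bond forms, a carbon-carbon bond breaks, a carbon-nitrogen bond breaks and a carbon-carbon single bond becomes a double bond: this pattern the step shares with the other members of its class, steps that start from one molecule, all from two public data sets, all recomputed at one level. Membership goes by the changing bonds and by which of them share an atom, not by what else the molecule bears; the largest member has 10 non-hydrogen atoms. The reactant `C=[CH:2][C@@H:7](N)[C:4](=O)[NH:1]C` is an open-chain secondary amide. Its stereocentre C7 bears a hydrogen, an amino group, the carbonyl carbon C4 and a vinyl group attached through C2. C2 is the inner carbon of that vinyl group: it bears one hydrogen and is doubly bonded to a terminal methylene. C4 carries the carbonyl oxygen and the amide nitrogen N1, and N1 carries a methyl group and a hydrogen. N1 and C2 share no bond in the reactant; C4 and C7 stand between them along the chain. At the saddle point the reacting atoms N1, C2, C7 and C4 form a ring of four atoms. The step splits the one molecule into two. One product is the aminoketene `N[CH:7]=[C:4]=O`: C7-C4 rises to a double bond, C7 now bears the amino group and one hydrogen, and C4 is doubly bonded to both C7 and the oxygen. The other product is the secondary enamine `C=[CH:2][NH:1]C`, in which the new bond N1-C2 places the vinyl group on the nitrogen. In this class one molecule passes through the saddle point; its barriers here are measured from the minimum at the reactant end of the path, at B3LYP-D3(BJ)/def2-SVP, on that level's own geometries and harmonic frequencies, the gas ideal at 1 atm, 298.15 K. From electronic to Gibbs free energy a barrier adds three changes: zero-point energy, thermal enthalpy, and entropy times minus the temperature. In free energy the barrier of this step reads 84.9 kcal/mol, in electronic energy 87.0 kcal/mol: they differ by the correction, -2.1 kcal/mol. 387 steps counted for the class: a median correction of -1.9 kcal/mol, four in five between -3.4 kcal/mol and -0.8 kcal/mol; this step's correction lies inside that range. An estimate for a further step of the class: its electronic barrier with 1.9 kcal/mol taken off, give or take 1.5 kcal/mol; at least four counted steps in five bear that out. Tried on this step: 87.0 kcal/mol with 1.9 kcal/mol taken off comes to 85.1 kcal/mol; the calculation gives 84.9 kcal/mol: 0.2 kcal/mol off, inside the margin.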